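`C=[C:6]([CH:1]=[CH2:7])[CH2:3][NH:4]C`

C7-H4 has to be made, N4-H4 and C3-C6 have to be broken: these are the bonds at stake in `C=[C:6]([CH:1]=[CH2:7])[CH2:3][NH:4]C>>C[N:4]=[CH2:3].C=[C:6]=[CH:1][CH3:7]`. The steps classed with this one are steps that start from one molecule, taken from two public data sets and computed anew; they share one pattern of bonds with it: a carbon-hydrogen bond forms, a carbon-carbon bond breaks, a hydrogen-nitrogen bond breaks, a carbon-carbon single bond becomes a double bond, a carbon-nitrogen single bond becomes a double bond and a carbon-carbon double bond becomes a single bond. The sorting looks at the changing bonds and at which of them share an atom, at nothing beyond in the molecule; the members hold up to 10 non-hydrogen atoms.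

What is the starting molecule? It is a secondary amine with a diene in its side chain. N4 bears a methyl group, the hydrogen H4 and the methylene carbon C3. C3 links the nitrogen to C6, a branching carbon with three carbon neighbours: C3, an unlabelled terminal methylene carbon held by a double bond, and C1. C1 carries one hydrogen and is joined by a double bond to C7, the terminal methylene carbon of the vinyl arm.

What becomes of H4? N4-H4 breaks and C7-H4 forms, which gives H4 a new partner: the nitrogen gives it up to the terminal carbon C7.

What becomes of the chain? C3-C6 breaks, and this cuts the molecule in two. C3-N4 rises to a double bond, C1-C6 rises to a double bond, and C7-C1 drops to a single bond. At the saddle point C1, C3, N4, C6, C7 and H4 form a ring of six atoms.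

What is new in the products? One is an imine. The other is an allene, whose central carbon C6 now bears two double bonds, and C7 is now a methyl group on C1.

B3LYP-D3(BJ)/def2-SVP, gas phase, for energies, geometries and harmonic frequencies alike; in this class one molecule passes through the saddle point, and both barriers count from the minimum at the reactant end of the path. Vibrations keep half a quantum each even at absolute zero: the zero-point energy; its change on the way to the saddle point goes into the barrier. The electronic barrier of this step, 57.4 kcal/mol, becomes 52.1 kcal/mol with zero-point energy: the correction amounts to -5.3 kcal/mol. 44 steps of the class are counted: their median correction is -4.6 kcal/mol, and four of five run from -5.4 kcal/mol to -3.5 kcal/mol; this step's correction lies inside that range. For a further step of the class: its electronic barrier less 4.6 kcal/mol, margin 1.1 kcal/mol: enough in at least four of five counted steps. The rule's answer for this step is 52.8 kcal/mol, the calculated barrier 52.1 kcal/mol; they part by 0.7 kcal/mol: inside the margin.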